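A phenyl group, a ring oxygen, a carbonyl group and a methylthio group stand on or next to the reacting atoms of `O=c1o[cH:3][cH:2][c:4](-c2ccccc2)[cH:5]1.CS[C:1]#[CH:6]>>CS[C:1]1=[CH:6][C@H:3]2OC(=O)[C@@H:5]1[C:4](c1ccccc1)=[CH:2]2`.

The step drawn here, read from left to right, is a Diels-Alder reaction of a 2-pyrone with an alkyne.

What is each molecule? On the left, `O=c1cc(-c2ccccc2)cco1` is a pyrone: a six-membered ring of five carbons and one oxygen, with a carbonyl group at the carbon beside that oxygen. Its partner `C#CSC` is an alkyne with a methylthio group at one end and a hydrogen at the other. On the right, `CSC1=C[C@@H]2C=C(c3ccccc3)[C@H]1C(=O)O2` is a single bicyclic molecule that holds the atoms of both.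

What sits at the reacting atoms? C3 carries one hydrogen and is bonded to the ring oxygen. C5 carries one hydrogen and is bonded to the carbonyl carbon and to C4, which bears the phenyl group. In the alkyne, C1 bears the sulfur of the methylthio group and C6 bears one hydrogen.

Which bonds are new? Two bonds form, C5-C1 and C3-C6.

Which bonds are gone? No link between two atoms breaks; the drawn orders of some links differ between the two sides. C2-C3 drops to a single bond, C5-C4 drops to a single bond, and C4-C2 rises to a double bond. C1-C6 is a triple bond on the left and a double bond on the right.

How are the atoms joined on the product side? C3 and C5 are the bridgeheads, linked by three bridges of two atoms each: the ring oxygen with the carbonyl carbon, C2 with C4, and C6 with C1.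

Reaction energies are differences between the separate, relaxed molecules of the two sides; all energies are electronic energies in the gas phase; one set of geometries, optimised at B3LYP-D3(BJ)/def2-SVP, serves both levels.

The reaction energy of this step is -41.8 kcal/mol at B3LYP-D3(BJ)/def2-SVP, -34.4 kcal/mol at B3LYP-D3(BJ)/def2-TZVP; that is a shift of +7.4 kcal/mol.

For this class (389 counted steps), the same change of level shifts the reaction energy by +7.0 kcal/mol in the median, by +6.3 kcal/mol to +8.0 kcal/mol in eight of ten; this step, one of those counted, lies inside that span.

With a further step of this class in hand, its reaction energy at B3LYP-D3(BJ)/def2-SVP plus 7.0 kcal/mol stands for the one at B3LYP-D3(BJ)/def2-TZVP, give or take 1.0 kcal/mol, as far as that span reaches from the median; such a margin covers the move from one level to the other and says nothing of the error left at the second.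

This step by the rule: -41.8 kcal/mol plus 7.0 kcal/mol comes to -34.8 kcal/mol; the value computed at B3LYP-D3(BJ)/def2-TZVP is -34.4 kcal/mol; 0.4 kcal/mol apart, inside the margin. This step's reaction energy is better taken from ωB97M-V/def2-TZVP, which on the same geometries gives -42.3 kcal/mol.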